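Bonds to make and break in `CC[C@@]1(C)C[C@H:8]2[CH:9]=[N:7][C@@H:3]1[N:1]=[N:4]2>>CC[C@@]1(C)C[CH:8]=[CH:9][N:7]=[CH:3]1.[N:4]#[N:1]`: C8-N4 and N1-C3 break, and no bond forms between atoms that were apart. Note to self: the reactant is a bicycle. C3 and C8 are the bridgeheads, and three bridges of two atoms each link them: N1 and N4 with their double bond, N7 and C9 with theirs, and a carbon pair made of a methylene and a quaternary carbon. The quaternary carbon carries the ethyl and the methyl group and is bonded to C3; the methylene is bonded to C8.

Cut C8-N4 and N1-C3 and the nitrogen bridge comes away in one piece as `[N:4]#[N:1]`. N4-N1 rises to a triple bond. What stays behind is the ring of C3, N7, C9, C8, the methylene and the quaternary carbon, six atoms in all, drawn as `CC[C@]1(C)[CH:3]=[N:7][CH:9]=[CH:8]C1`. Each bridgehead has to make up for the bond it gave away. At C3 that happens in C3-N7, which rises to a double bond, and at C8 in C8-C9, which also rises to a double bond. N7-C9 drops to a single bond, the one change running the other way. N7 keeps C3 and C9 as neighbours, and C9 keeps C8 and N7: only the double bond has moved across N7. Bookkeeping: two single bonds gone, three bonds up by one order, one bond down by one order, and the count of bonds comes out even. The ethyl and methyl groups stay as drawn on both sides.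

No structure was relaxed in a solvent: each number there rests on single points at the gas-phase geometries and is set against the gas phase; energies are electronic, at B3LYP-D3(BJ)/def2-SVP, the barrier counted from the minimum at the reactant end of the path; 0.5 kcal/mol or less counts as about the same. For the nitrogen bridge leaving the bicycle, the calculation finds a barrier of 6.9 kcal/mol in the gas phase. For acetonitrile, the conductor-like model raises the barrier by 1.7 kcal/mol; SMD raises it by 2.2 kcal/mol. For toluene, the conductor-like model raises the barrier by 0.9 kcal/mol; SMD raises it by 1.1 kcal/mol. Of the two solvents in the conductor-like model, acetonitrile gives the higher barrier, by 0.8 kcal/mol. Charges are IAO charges. The labelled atoms as drawn are the bridgehead carbons C3 and C8, the ring carbon C9, the ring nitrogen N7 and the bridge nitrogens N1 and N4; at them C8-N4 and N1-C3 break, C8-C9 and C3-N7 rise to double bonds, N4-N1 rises to a triple bond, and N7-C9 drops to a single bond. Signs aside, the labelled atoms bear about as much charge at the transition state as at the reactant end of the path. Of every 100 steps computed alike whose labelled atoms bear about as much charge, signs aside, at the transition state, acetonitrile in the conductor-like model lowers the barrier in 51, leaves it about the same in 33 and raises it in 16: this step is one of the 16 with the higher barrier; in SMD acetonitrile raises this step's barrier.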